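`COC[N:1]=[N+:5]=[N-:4].CN(C)[C:2]#[C:8]C`

Two bonds have to be made here, N1-C8 and N4-C2, and as drawn nothing has to be broken: every atom of both starting materials ends up in the one product. Written out with labels, the reaction is `COC[N:1]=[N+:5]=[N-:4].CN(C)[C:2]#[C:8]C>>COC[n:1]1[n:5][n:4][c:2](N(C)C)[c:8]1C`. As drawn, from left to right, this step is a 1,3-dipolar cycloaddition of an azide to an alkyne.

I read the structures first. The azide is `COC[N:1]=[N+:5]=[N-:4]`. N1 carries the methoxymethyl group, N5 is the middle nitrogen with the formal positive charge, and N4 is the outer nitrogen with the formal negative charge. The alkyne is `C[C:8]#[C:2]N(C)C`. C2 carries the dimethylamino group, C8 carries a methyl group, and the two carbons share a triple bond. The new bonds tie N1 to the carbon with the methyl group and N4 to the carbon with the dimethylamino group. The product is `COC[n:1]1[n:5][n:4][c:2](N(C)C)[c:8]1C`. That molecule is a five-membered ring of three nitrogens and two carbons. In it the methoxymethyl group stays on N1, and N5 stands between N1 and N4.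

Two things are open for me: where the transition state lies on the way, and whether the two new bonds change together or one after the other.

For what comes, energies are given in electronic energy at B3LYP-D3(BJ)/def2-SVP in the gas phase and a barrier is counted from the complex of the two partners, unless something else is named. In the same way, by bond order is meant the Wiberg bond order in the IAO basis, by charge the IAO charge.

The atoms to look at are N1 and C8, and N4 and C2. The point at 2% of the stretch of the path in which the bonds change has an electronic energy at B3LYP-D3(BJ)/def2-SVP in the gas phase of 17.1 kcal/mol above the complex of the two partners, with 2.45 Å for N1-C8 (bond order 0.07), 2.58 Å for N4-C2 (0.07).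

Where does the transition state lie? The transition state is reached at 29% of the stretch of the path in which the bonds change. How far have the forming bonds come there? The two forming bonds have made 22% of their change in bond order at the transition state, on average: by that measure (under 40% early, over 60% late) it is early; where it lies on the way, in per cent of the stretch, is another measure. The climb to that transition state comes out as a 24.4 kcal/mol barrier in electronic energy above the complex of the two partners at B3LYP-D3(BJ)/def2-SVP in the gas phase. Right beside it stands a 28.4 kcal/mol barrier in electronic energy above the complex of the two partners at ωB97M-V/def2-TZVP//B3LYP-D3(BJ)/def2-SVP in the gas phase.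

Is one of N1-C8 and N4-C2 ahead at the transition state? N1-C8 and N4-C2 are about equally far along at the transition state. And do these two bonds change together or one after the other? Along the path N1-C8 and N4-C2 change together. Along the path the bonds change in one stage. Taken bond by bond, N1-C8 reaches half of its change at 53% of the stretch of the path in which the bonds change, and N4-C2 reaches half of its change at 56% of that stretch.

Again the eye goes to N1 and C8, and to N4 and C2. The point at 99% of the stretch of the path in which the bonds change has an electronic energy at B3LYP-D3(BJ)/def2-SVP in the gas phase of 49.4 kcal/mol below the complex of the two partners, with 1.45 Å for N1-C8 (bond order 1.16), 1.41 Å for N4-C2 (1.22). The path goes on beyond the point at 99% of that stretch: the energy there is still 16.2 kcal/mol above the minimum at the product end of the path. The calculation gives a reaction energy that comes to -65.6 kcal/mol in electronic energy between the minima at the two ends of the path at B3LYP-D3(BJ)/def2-SVP in the gas phase.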